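`Fc1c(F)c(F)c(/[CH:7]=[CH:2]\[O:3][CH2:6][C:4]#[CH:1])c(F)c1F`

C7-C1 has to form and O3-C6 has to break, and the reaction as drawn places them: `Fc1c(F)c(F)c(/[CH:7]=[CH:2]\[O:3][CH2:6][C:4]#[CH:1])c(F)c1F>>Fc1c(F)c(F)c([C@@H:7]([CH:1]=[C:4]=[CH2:6])[CH:2]=[O:3])c(F)c1F`. As drawn, from left to right, this step is a propargyl Claisen-type [3,3]-sigmatropic rearrangement to an allene. On the left stands a single open-chain ether with an alkene on one side of its oxygen and a propargyl group on the other. C7 carries a pentafluorophenyl ring and one hydrogen, and it is double-bonded to C2. C2 carries one hydrogen and O3. As drawn, the ring and O3 stand on the same side of that double bond. O3 is also bonded to C6, a methylene carbon. C6 is joined to C4, and C4 is triple-bonded to C1, the alkyne end, which carries one hydrogen. On the right stands an aldehyde with an allene chain. C7-C1 is the new bond, and it links the alkene end of the old ether to the alkyne end. O3-C6 is lost, and the two halves of the ether are no longer joined through oxygen. C2-O3 rises to a double bond, the aldehyde carbonyl, and C7-C2 drops to a single bond. C6-C4 rises to a double bond, while C4-C1 drops from a triple bond to a double bond. C4 is the central allene carbon, with C6 as its methylene end. At the transition state the reacting atoms form a ring of six atoms. In the product C7 bears four different groups: hydrogen, the pentafluorophenyl ring, the aldehyde carbon C2 and the allene carbon C1. It is a stereocentre, drawn as one configuration. A reaction energy is the difference between the reactant and the product, each at its lowest located minimum; all energies are electronic energies in the gas phase; the two levels differ in how the energy is computed, not in the structures: the geometries are those of B3LYP-D3(BJ)/def2-SVP. This step's reaction energy reads -17.0 kcal/mol at M06-2X/def2-TZVP and -20.7 kcal/mol at ωB97M-V/def2-TZVP: the reaction energy shifts by -3.7 kcal/mol. Among the 197 steps counted for this class, the same change of level shifts the reaction energy by -3.1 kcal/mol in the median, by -3.8 kcal/mol to -2.7 kcal/mol in eight of ten; among those counted, this step lies inside that span. On a further step of the class, its reaction energy at M06-2X/def2-TZVP less 3.1 kcal/mol stands for the one at ωB97M-V/def2-TZVP, with a margin of 0.7 kcal/mol, as far as that span reaches from the median; it is the shift's spread that the margin measures: how near either level comes to the true value is another matter. This step by the rule: -17.0 kcal/mol less 3.1 kcal/mol comes to -20.1 kcal/mol, against -20.7 kcal/mol at ωB97M-V/def2-TZVP, 0.6 kcal/mol away, inside the margin.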